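Bonds to track in `N#C[CH2:3][NH2:8]>>N#C[CH-:3][NH3+:8]`: N8-H3 forms, C3-H3 breaks. What changes in this step is this: a hydrogen-nitrogen bond forms and a carbon-hydrogen bond breaks; the class of this step holds steps that start from one molecule, taken from two public data sets and computed anew, that share one pattern of such changes with it. Membership goes by the changing bonds and by which of them share an atom, not by what else the molecule bears; the largest member has 9 non-hydrogen atoms.

The reactant is aminoacetonitrile, one neutral molecule with no ring and four non-hydrogen atoms in an unbranched chain: the cyano nitrogen, the cyano carbon, C3 and N8. The cyano group is a carbon-nitrogen triple bond, attached to C3 through its carbon. C3 is a methylene carbon: it carries the cyano group on one side, N8 on the other, and two hydrogens, of which H3 is the one that has to change partner. N8 is the nitrogen of a primary amino group, with two hydrogens of its own and no formal charge. C3 and N8 are bonded directly to each other, so H3 passes between neighbouring atoms within the one molecule, and no second molecule is needed for the step as drawn. The product is an isomer of the reactant. Its new bond is N8-H3: N8 now bears three hydrogens and a formal positive charge, and C3 bears one hydrogen and a formal negative charge, with the two opposite charges on adjacent atoms.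

The geometries come from B3LYP-D3(BJ)/def2-SVP; the barriers, electronic energies in the gas phase, count from the minimum at the reactant end of the path. 71.6 kcal/mol at M06-2X/def2-TZVP, 71.4 kcal/mol at ωB97M-V/def2-TZVP: this step's barrier moves by -0.2 kcal/mol between the two. The 223 steps of its class computed alike show -1.2 kcal/mol in the median for that change, eight of ten between -2.5 kcal/mol and 0.0 kcal/mol: this step lies inside that span. The class moves by -1.2 kcal/mol in the median, by less than its allowance; on a single step the median may help or not; for a next step of this class computed alike, add the class's median to its barrier at M06-2X/def2-TZVP and allow 1.3 kcal/mol either way for the barrier at ωB97M-V/def2-TZVP: in the class itself that held for eight of ten or more of the steps. Left as it stands, this step's 71.6 kcal/mol at M06-2X/def2-TZVP lies 0.2 kcal/mol from its barrier at ωB97M-V/def2-TZVP; adding the median gives 70.4 kcal/mol and leaves 1.0 kcal/mol: within the allowance; for this one step adding the median widens the miss. This step belongs to the 223 steps counted.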